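`CC(=O)c1ccc(/[C:1](=[CH:2]/[CH:6]=[CH2:3])[CH:9]=[CH2:7])cc1>>CC(=O)c1ccc([C:1]2=[CH:9][CH2:7][CH2:3][CH:6]=[CH:2]2)cc1`

`C1COC(/[C:1](=[CH:2]/[CH:6]=[CH2:3])[CH:9]=[CH2:7])O1>>C1COC([C:1]2=[CH:9][CH2:7][CH2:3][CH:6]=[CH:2]2)O1`

Each of the two reactions drawn here, read from left to right, is a 6 pi electrocyclic ring closure.

The 4-acetylphenyl member and the 1,3-dioxolan-2-yl member differ in one place: the group on C1. In the 4-acetylphenyl member, that group is a benzene ring carrying an acetyl group para to C1. In the 1,3-dioxolan-2-yl member, it is a saturated five-membered ring of three carbons and two oxygens, joined to C1 through the carbon that lies between the two oxygens. The rest of each reactant is an open triene, a chain of six carbons running C7, C9, C1, C2, C6, C3, with a methylene end at C7 and another at C3. The reacting atoms and the changes in their bonds are alike in both reactions. C3-C7 forms and closes the chain into a ring, and in the drawing no bond breaks. In the same step, each of C2-C1, C3-C6 and C9-C7 drops to a single bond, and each of C1-C9 and C6-C2 rises to a double bond. The varied group stands on C1, an interior atom of the chain that forms no new bond: C1 lies next to C9 and C2, two bonds from C7 and three from C3. Each product is a cyclohexadiene, a six-membered carbocycle with two conjugated double bonds, and it carries the varied group on a ring carbon of one of them.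

No lower barrier is named where the two lie within 1.0 kcal/mol; both members' barriers are counted from the reactant at its lowest located minimum; the energies at both levels rest on the geometries optimised at B3LYP-D3(BJ)/def2-SVP; the kind of energy and the medium stay the same throughout: electronic energy, in the gas phase.

At B3LYP-D3(BJ)/def2-SVP one finds a barrier of 26.6 kcal/mol for the 4-acetylphenyl member and of 27.8 kcal/mol for the 1,3-dioxolan-2-yl member, a gap of 1.2 kcal/mol with the 4-acetylphenyl member as the lower.

At ωB97M-V/def2-TZVP, the 4-acetylphenyl member has a barrier of 29.2 kcal/mol and the 1,3-dioxolan-2-yl member one of 29.7 kcal/mol: the two lie 0.5 kcal/mol apart, too close to call.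

Set against B3LYP-D3(BJ)/def2-SVP, ωB97M-V/def2-TZVP moves the 4-acetylphenyl member's barrier by +2.6 kcal/mol and the 1,3-dioxolan-2-yl member's by +1.9 kcal/mol; the gap, the 1,3-dioxolan-2-yl member's barrier less the 4-acetylphenyl member's, goes from +1.2 kcal/mol to +0.5 kcal/mol: a move of 0.7 kcal/mol.

Taking the counted pairs of the class together, 146 pairs of 97 reactions, by size, the median move is 2.4 kcal/mol for a barrier and 0.6 kcal/mol for a gap, and eight gaps of ten move by 1.2 kcal/mol or less; 92 of the pairs have a gap that is called at B3LYP-D3(BJ)/def2-SVP: at ωB97M-V/def2-TZVP the order is kept in 54 of these, turned round in none and too close to call in 38; this pair is among those counted.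

When a further pair of the class is taken up, the gap at ωB97M-V/def2-TZVP is estimated as the gap at B3LYP-D3(BJ)/def2-SVP, plus or minus 1.2 kcal/mol in eight cases of ten; against a gap's 0.6 kcal/mol, a barrier's own median move is 2.4 kcal/mol: twice as much or more; none of these numbers says how accurate either level is.

With 0.7 kcal/mol, the move of this pair's gap lies within the allowance of 1.2 kcal/mol; the 4-acetylphenyl member has the lower barrier at B3LYP-D3(BJ)/def2-SVP; at ωB97M-V/def2-TZVP the two are too close to call.

How often such an estimate holds was counted on some computed cases of the class; for further cases it may hold less often.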